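`NC(=O)[C:6](=O)[CH:8]1[CH2:2][CH2:7]1`

For the bonds to be made and broken, C2-C6, C8-C6 and C2-C7, the labels are those of `NC(=O)[C:6](=O)[CH:8]1[CH2:2][CH2:7]1>>NC(=O)[C:6](=O)[CH2:2][CH:8]=[CH2:7]`. Steps of two public data sets, computed anew, with the same pattern of forming, breaking and order-changing bonds between the same elements make up its class.

The reactant is a cyclopropyl ketone whose carbonyl carbon, C6, is joined on its other side to the carbonyl carbon of a primary amide group, so that two carbonyl groups stand directly bonded to each other. C6 bears its oxygen, that amide carbon and the ring carbon C8. The three-membered ring consists of C8, C2 and C7. C8 is its one substituted corner, holding a single hydrogen and the bond to C6. C2 and C7 are methylene groups, each with two hydrogens and no other substituent. The amide nitrogen carries two hydrogens. Reactant and product are neutral isomers, one molecule on each side of the arrow, and no hydrogen changes its carbon as drawn.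

Four carbon atoms react: C2, C6, C7 and C8. C8-C6 breaks, which takes the ketone carbon off the substituted corner of the ring. C2-C6 forms, which places that same carbon on a methylene carbon. C2-C7 breaks, and the ring opens. C8-C7 rises to a double bond. The third bond of the ring stays a single bond as drawn. At the saddle point the reacting atoms form a ring of four atoms.

New in the product is an open chain: C6 now bears the methylene carbon C2, and C8 and C7 form a terminal alkene. The amide group and both carbonyl groups stand unchanged as drawn.

On geometries from B3LYP-D3(BJ)/def2-SVP throughout: electronic energies in the gas phase, with barriers from the minimum at the reactant end of the path. Between B3LYP/def2-SVP and B3LYP-D3(BJ)/def2-SVP this step's barrier moves by -0.6 kcal/mol: from 73.9 kcal/mol to 73.3 kcal/mol. In its class, 413 steps computed alike, the same change comes to -0.5 kcal/mol in the median and to between -1.3 kcal/mol and +0.1 kcal/mol in eight of ten: this step lies inside that span. A small median move, -0.5 kcal/mol: what counts on a next step of this class computed alike is the allowance, 0.8 kcal/mol around the barrier at B3LYP/def2-SVP with the median added: it held in eight of ten or more of these steps. This step's own sum, 73.4 kcal/mol, misses its barrier at B3LYP-D3(BJ)/def2-SVP by 0.1 kcal/mol: within the allowance; with nothing added the two barriers lie 0.6 kcal/mol apart; this step is one of the 413 steps counted.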